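How far apart do two kinds of calculation put the barrier of the step `COC(=O)[CH-:9][S@@+:5](C)[CH2:1][C:3](C(F)(F)C(F)(F)F)=[CH2:2]>>COC(=O)[C@H:9]([CH2:2][C:3](C(F)(F)C(F)(F)F)=[CH2:1])[S:5]C`, and what allowance does a next step of its class need?

One bond has to be made and one broken: C2-C9 forms and C1-S5 breaks. As drawn, from left to right, this step is a [2,3]-sigmatropic rearrangement of an allylic sulfonium or ammonium ylide. The reactant is neutral overall, with its two formal charges on neighbouring atoms: S5 carries the positive charge and C9 the negative one. S5 bears three carbons: a methyl group, C9 and the methylene carbon C1. C9 bears one hydrogen and a methyl ester group. C1 is joined to C3, and C3 bears a pentafluoroethyl group and a double bond to the terminal methylene carbon C2. The path from C9 through S5, C1 and C3 to C2 counts five atoms, and C2-C9 joins its two ends. In the same step, C3-C1 rises to a double bond and C2-C3 drops to a single bond. In the product, C1 is the terminal methylene carbon of the new alkene at C3, and C2 is a methylene carbon linking C3 to C9. C9 is now a stereocentre bearing S5, C2, the ester group and its hydrogen. S5 is a neutral sulfide sulfur bearing the methyl group and C9, and no formal charges remain.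

Gas phase, electronic energies, barriers from the reactant at its lowest located minimum; the geometries come from B3LYP-D3(BJ)/def2-SVP. From B3LYP-D3(BJ)/def2-SVP to ωB97M-V/def2-TZVP this step's barrier goes from 7.1 kcal/mol to 15.2 kcal/mol: by +8.1 kcal/mol. Computed alike, 67 steps of its class show a median move of +6.1 kcal/mol; eight of ten are found in the span from +4.2 kcal/mol to +8.8 kcal/mol: this step lies inside that span. To estimate the barrier at ωB97M-V/def2-TZVP of a next step computed alike, take its barrier at B3LYP-D3(BJ)/def2-SVP, add the median of the class and keep 2.7 kcal/mol as allowance; eight of ten or more of the counted steps lay inside. This step's own barriers, 7.1 kcal/mol at B3LYP-D3(BJ)/def2-SVP and 15.2 kcal/mol at ωB97M-V/def2-TZVP, differ by 8.1 kcal/mol; counting the median in, the sum is 13.2 kcal/mol, the distance 2.0 kcal/mol: within the allowance. This step is itself among the 67 steps counted.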